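Question: for the cycloaddition `Cl[c:2]1o[cH:6][cH:8][cH:9]1.F[B-](F)(F)/[O+]=C/[CH:7]=[CH:3]/C(F)(F)F>>F[B-](F)(F)/[O+]=C/[C@@H:7]1[C@@H:6]2O[C@@:2](Cl)([CH:9]=[CH:8]2)[C@H:3]1C(F)(F)F`, describe how the two new carbon-carbon bonds develop along the computed path, where the transition state lies and how high the barrier is.

Answer. The structures come before any number. In `Cl[c:2]1o[cH:6][cH:8][cH:9]1` a five-membered ring holds one oxygen and four carbons. C2 carries the chlorine and is bonded to the ring oxygen; C6 is bonded to the same oxygen and carries a hydrogen. C9 and C8 are the two ring carbons between them. In `F[B-](F)(F)/[O+]=C/[CH:7]=[CH:3]/C(F)(F)F` the double bond C3-C7 has the trifluoromethyl group on C3, while C7 is bonded to the carbon of the carbonyl group, whose oxygen holds the boron trifluoride unit. The drawn charges are a plus on that oxygen and a minus on boron.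

Reading from reactants to `F[B-](F)(F)/[O+]=C/[C@@H:7]1[C@@H:6]2O[C@@:2](Cl)([CH:9]=[CH:8]2)[C@H:3]1C(F)(F)F`, C2-C3 forms and C6-C7 forms. C2-C9 drops to a single bond, C8-C6 drops to a single bond, and C3-C7 drops to a single bond. C9-C8 rises to a double bond. The reacting atoms form a ring of six atoms at the transition state, whose shape is exo, with the enal s-trans and boron anti. The two ends of the furan are unlike, one with chlorine and one with hydrogen, and the two ends of the alkene are unlike as well. Three questions are therefore open. Do the two new bonds change together or one after the other? Where on the path does the transition state lie? How high is it?

Two conventions are needed. On energies, the level is B3LYP-D3(BJ)/def2-SVP in the gas phase and the energies are given in electronic energy, unless something else is named; a barrier is counted from the complex of the two partners. On bonding, by bond order is meant the Wiberg bond order in the IAO basis, by charge the IAO charge.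

Now follow the path from the reactant end and look at the top of the energy profile, with the eye on the two carbon-carbon contacts. In the calculation, 43% into the stretch of the path in which the bonds change, the electronic energy at B3LYP-D3(BJ)/def2-SVP in the gas phase stands at 15.2 kcal/mol above the complex of the two partners; C2-C3 is 1.88 Å long (bond order 0.58), C6-C7 is 2.55 Å long (0.18). As for the place of the saddle point, the transition state lies at 43% of the stretch of the path in which the bonds change. The climb to it is a barrier of 15.2 kcal/mol in electronic energy above the complex of the two partners at B3LYP-D3(BJ)/def2-SVP in the gas phase. A single-point energy on the same geometry yields a barrier of 16.9 kcal/mol in electronic energy above the complex of the two partners at ωB97M-V/def2-TZVP//B3LYP-D3(BJ)/def2-SVP in the gas phase.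

What remains to look at beyond the saddle point is the contact between the hydrogen-bearing furan carbon and the carbon next to the carbonyl group, and the energy as the bicyclic skeleton closes. Close to the product end, 99% into the stretch of the path in which the bonds change, the electronic energy at B3LYP-D3(BJ)/def2-SVP in the gas phase stands at 7.1 kcal/mol above the complex of the two partners; C2-C3 is 1.59 Å long (bond order 0.91), C6-C7 is 1.67 Å long (0.81).

As for the sequence of the two new bonds, along the path C2-C3 changes before C6-C7.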